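What could the forecaster see, and what could it not? It had the structures, the bonds that change, the level and the medium, and it had no number of the calculation. Any reader has to start from the same drawing: `c1cc(C2CCC2)[n:9][c:4]([N:7]=[N+:8]=[N-:6])c1>>c1cc(C2CCC2)[n:9]2[n:6][n:8][n:7][c:4]2c1`.

As drawn, from left to right, this step is an azide-tetrazole ring closure.

What can be read off that drawing? The azide group stands on C4, and C4 is the ring neighbour of N9. A cyclobutyl group stands on the other carbon flanking N9. N7 is the azide nitrogen bonded to C4, N8 is the middle one, and N6 is the free end. The new bond N9-N6 joins that free end to the ring nitrogen. The product carries a five-membered ring fused to the six-membered ring.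

The forecaster reasoned that the two reacting atoms were already held close. It expected the main cost to be the bending of the azide and the loss of its delocalization. The forecaster thought that the gain from the new ring would offset that cost. The forecaster mistakenly assumed that the lowest reactant conformer would point the azide away from N9, and hence that a rotational cost would be folded into the barrier; such azidopyridines in fact prefer the azide turned towards the ring nitrogen. From this balance the forecaster guessed a figure for the barrier. The forecaster expected N9-N6 at the transition state to lie roughly midway between the nonbonded separation and the short bond of the product. The forecaster expected a central transition state because the azide would be only partly bent and the new ring only partly developed.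

What has to be known next is what lies between the two ends. Between them the calculation locates a saddle point with a single imaginary frequency of 271i cm-1. Along the path the bonds change in one stage.

How close have the two reacting atoms come at that saddle point? The optimised structure has N9-N6 at 2.00 Å at the transition state. The forecast of 1.95 Å for N9-N6 came out 0.05 Å too short, which counts as a hit. The path then ends with N9-N6 at 1.36 Å at the product end of the path.

A distance alone leaves open how much bond exists there, and how the electrons have moved. By bond order is meant the Wiberg bond order in the IAO basis, by charge the IAO charge, at B3LYP-D3(BJ)/def2-SVP. What happens to the charge on the two atoms that are to bond? On N9 the path runs from a charge of -0.33 e on N9 at the reactant end of the path to a charge of -0.20 e on N9 at the transition state. On N6 it runs from a charge of -0.14 e on N6 at the reactant end of the path to a charge of -0.09 e on N6 at the transition state.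

And the bonds themselves? The three bonds in play show N9-N6 with a bond order of 0.44, N8-N6 with a bond order of 2.08 and C4-N7 with a bond order of 1.17. How far has the new bond come? N9-N6 has covered 36% of the way to its product bond order. Now the position of the saddle point on the path. The blind forecast that the transition state would be central does not hold: this is an early transition state.

With the geometry settled, the energy is what remains to be asked. Barriers are counted from the reactant at its lowest located minimum; unless something else is named they are given in electronic energy, in the gas phase, at PBE0-D3(BJ)/def2-TZVP//B3LYP-D3(BJ)/def2-SVP. Does the closure pay for itself? The calculation gives a reaction energy in electronic energy between the separate, relaxed molecules of the two sides at PBE0-D3(BJ)/def2-TZVP//B3LYP-D3(BJ)/def2-SVP in the gas phase that comes to -4.7 kcal/mol.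

Does the surrounding medium matter to the climb? Going from the gas phase to the SMD (solvation model based on density) continuum model of acetonitrile at B3LYP-D3(BJ)/def2-SVP, in electronic energy, lowers the barrier, counted from the reactant at its lowest located minimum, by 2.1 kcal/mol. Going from the gas phase to the SMD (solvation model based on density) continuum model of toluene at B3LYP-D3(BJ)/def2-SVP, in electronic energy, lowers the barrier, counted from the reactant at its lowest located minimum, by 1.3 kcal/mol.

And how high is the climb itself? In the calculation, keeping the structures of the saddle point and of the minima on both sides as B3LYP-D3(BJ)/def2-SVP gave them, the barrier in electronic energy above the reactant at its lowest located minimum in the gas phase is 19.7 kcal/mol at B3LYP-D3(BJ)/def2-SVP, 18.0 kcal/mol at B3LYP/6-31G(d), 16.7 kcal/mol at B3LYP-D3(BJ)/6-31G(d), 20.0 kcal/mol at M06-2X/6-31G(d) and 19.2 kcal/mol at PBE0-D3(BJ)/def2-TZVP. The blind forecast of 22.0 kcal/mol for the barrier in electronic energy above the reactant at its lowest located minimum at PBE0-D3(BJ)/def2-TZVP//B3LYP-D3(BJ)/def2-SVP in the gas phase came out 2.8 kcal/mol too high.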